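`C[C:5]1(C)[CH2:9][N:7](c2ccc(C#N)cc2)[C:3]1=O`

C5-C3 and C9-N7 are the two bonds that have to break in `C[C:5]1(C)[CH2:9][N:7](c2ccc(C#N)cc2)[C:3]1=O>>C[C:5](C)=[CH2:9].N#Cc1ccc([N:7]=[C:3]=O)cc1`, and the bonds to be made are second bonds within the other two sides of the ring.

The step drawn here, read from left to right, is a [2+2] cycloreversion of a beta-lactam to an alkene and an isocyanate.

What is the starting molecule? It is `C[C:5]1(C)[CH2:9][N:7](c2ccc(C#N)cc2)[C:3]1=O`, with a four-membered ring of C5, C9, N7 and C3. Going round it, C5 is joined to C9, C9 to N7, N7 to C3, and C3 back to C5.

What sits at the reacting atoms? C5 is a quaternary carbon that bears two methyl groups. C9 is a methylene carbon with two hydrogens. C3 is a carbonyl carbon, with its oxygen attached by a double bond. N7 bears no hydrogen; its substituent outside the ring is a phenyl ring with a cyano group in the para position.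

Where does the ring come apart? C5-C3 and C9-N7 are sides that share no atom. Cutting both leaves two fragments, one with C5 and C9, the other with N7 and C3.

What is new in each fragment? C5-C9 rises to a double bond in the alkene `C[C:5](C)=[CH2:9]`, where C5 bears the two methyl groups and C9 is a methylene end. N7-C3 rises to a double bond in the isocyanate `N#Cc1ccc([N:7]=[C:3]=O)cc1`, where N7 bears the cyanophenyl ring and C3 has two double bonds, one to N7 and one to the oxygen.

Electronic energies in the gas phase, barriers from the reactant at its lowest located minimum; both levels on geometries from B3LYP-D3(BJ)/def2-SVP. +2.8 kcal/mol: by so much this step's barrier moves from B3LYP-D3(BJ)/def2-SVP, 56.9 kcal/mol, to ωB97M-V/def2-TZVP, 59.7 kcal/mol. Computed alike, 46 steps of its class show a median move of +2.3 kcal/mol; the middle eight tenths reach from +1.4 kcal/mol to +4.7 kcal/mol: this step lies inside that span. The class's median move, +2.3 kcal/mol, is smaller than the allowance, so it is the allowance that counts; the ωB97M-V/def2-TZVP barrier of a next step computed alike is estimated from its B3LYP-D3(BJ)/def2-SVP barrier by adding the class's median, and 2.4 kcal/mol is the allowance: for eight of ten or more of the counted steps the allowance was enough. The bare distance between this step's two barriers is 2.8 kcal/mol; the sum comes to 59.2 kcal/mol with the median, 0.5 kcal/mol away: within the allowance. This step is not among the 46 steps counted.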